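I start with what is drawn. The first molecule is `C=CC[N+:9](=[CH2:1])[O-:7]`. C1 is a bare methylene end, doubly bonded to N9. N9 carries a formal positive charge, an allyl group and O7, which is formally negative. The second molecule is `C[Se][CH:4]=[CH2:3]`. C3 is the terminal methylene of the alkene, and C4 carries the methylselanyl group. The product is `C=CC[N:9]1[CH2:1][CH2:3][C@H:4]([Se]C)[O:7]1`, a five-membered ring. C1-C3 forms. O7-C4 forms. C1-N9 drops to a single bond, and C3-C4 drops to a single bond. The selenium substituent ends up on the ring carbon next to oxygen.

How high is the climb? The forecaster reasoned that the selenium lone pairs would feed the alkene and trim the barrier below that of a plain terminal alkene. It thought the unsubstituted C1 would keep the dipole reactive and open, and that the allyl group on N9 would matter little. For the reaction energy the forecaster reasoned that two pi bonds would be traded for two sigma bonds in an unstressed ring. It expected the lost conjugation of selenium with the alkene to temper that gain slightly.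

Now I need a convention: unless something else is named, an energy here is an electronic energy at ωB97M-V/def2-TZVP on geometries from B3LYP-D3(BJ)/def2-SVP in the gas phase, and a barrier is counted from the separated molecules. For the saddle point, a ring of five reacting atoms in the endo shape, the calculation gives a 12.1 kcal/mol barrier in electronic energy above the separated molecules at ωB97M-V/def2-TZVP//B3LYP-D3(BJ)/def2-SVP in the gas phase. The blind forecast of 14.0 kcal/mol for the barrier in electronic energy above the separated molecules at ωB97M-V/def2-TZVP//B3LYP-D3(BJ)/def2-SVP in the gas phase lies 1.9 kcal/mol over the calculated value and counts as a hit. On the energy of the whole step, the blind forecast of -26.0 kcal/mol for the reaction energy in electronic energy between the separate, relaxed molecules of the two sides at ωB97M-V/def2-TZVP//B3LYP-D3(BJ)/def2-SVP in the gas phase lies 10.5 kcal/mol over the calculated value.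

That was the bare electronic number. I go on through the kinds of energy. With vibrations at rest, going from electronic energy to electronic energy with zero-point energy at B3LYP-D3(BJ)/def2-SVP in the gas phase raises the barrier, counted from the separated molecules, by 1.6 kcal/mol. The next kind comes out as a 13.1 kcal/mol barrier in enthalpy above the separated molecules at ωB97M-V/def2-TZVP//B3LYP-D3(BJ)/def2-SVP in the gas phase. Then the free energy: I find a 26.5 kcal/mol barrier in free energy (harmonic, 1 atm) above the separated molecules at ωB97M-V/def2-TZVP//B3LYP-D3(BJ)/def2-SVP in the gas phase. The treatment after Grimme lets each vibration's entropy lie between that of a harmonic oscillator and that of a free rotor, closer to the rotor the softer the vibration, while zero-point energy and enthalpy stay harmonic. With it the same saddle point has a 27.2 kcal/mol barrier in free energy (low modes after Grimme, 1 atm) above the separated molecules at ωB97M-V/def2-TZVP//B3LYP-D3(BJ)/def2-SVP in the gas phase. I change the standard state and return to the harmonic treatment, which leaves a 24.6 kcal/mol barrier in free energy (harmonic, 1 M) above the separated molecules at ωB97M-V/def2-TZVP//B3LYP-D3(BJ)/def2-SVP in the gas phase.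

Last question: from where do I count? The two partners can form a complex. From that zero the saddle point stands at an 18.5 kcal/mol barrier in electronic energy above the complex of the two partners at ωB97M-V/def2-TZVP//B3LYP-D3(BJ)/def2-SVP in the gas phase. In free energy from the same zero I get a 21.2 kcal/mol barrier in free energy (harmonic, 1 M) above the complex of the two partners at ωB97M-V/def2-TZVP//B3LYP-D3(BJ)/def2-SVP in the gas phase. At the level of the geometries, counted from the complex of the two partners the barrier in electronic energy at B3LYP-D3(BJ)/def2-SVP in the gas phase is 9.0 kcal/mol higher than counted from the separated molecules. The depth of the complex is no sharp number here: in a double-zeta basis close partners borrow each other's basis functions, and that lowers both the complex and the transition state by a few kcal/mol against the separated molecules.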